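`CC(=O)/[CH:3]=[CH:7]/[CH:4]=[CH2:9].C[N:5]=[O:2]`

Start with the ring of six reacting atoms at the saddle point: C3, C7, C4, C9, O2 and N5, in that order round the ring. Where do these atoms come from? Write the reaction down: `CC(=O)/[CH:3]=[CH:7]/[CH:4]=[CH2:9].C[N:5]=[O:2]>>CC(=O)[C@H:3]1[CH:7]=[CH:4][CH2:9][O:2][N:5]1C`. As drawn, from left to right, this step is a hetero-Diels-Alder reaction of a diene with a heterodienophile.

What are you looking at on the left? The diene `[CH2:9]=[CH:4]/[CH:7]=[CH:3]/C(C)=O` is a chain of four carbons with double bonds C3-C7 and C4-C9. C3 carries a hydrogen and a carbonyl group, the carbonyl carbon carries a methyl group, and C9 is a methylene end. The heterodienophile `C[N:5]=[O:2]` has N5 double-bonded to O2, with a methyl group on N5.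

And what changes? Two bonds form, C3-N5 and C9-O2. C3-C7 drops to a single bond, C4-C9 drops to a single bond, and N5-O2 drops to a single bond, while C7-C4 rises to a double bond. What is new in the product `CC(=O)[C@H:3]1[CH:7]=[CH:4][CH2:9][O:2][N:5]1C`? You now have a six-membered ring in which O2 bears C9 and N5 bears C3, and C3 has become a stereocentre. The saddle point itself is exo, with the carbonyl group s-trans to the reacting C3-C7 double bond.

B3LYP-D3(BJ)/def2-SVP for energies, geometries and harmonic frequencies alike, ideal gases at 298.15 K and 1 atm each; in this class two molecules meet at the saddle point, and barriers count from the separated molecules. Three terms lead from the electronic barrier to the free energy of activation: zero-point energy, thermal enthalpy, and minus the temperature times the entropy, each as a change. A correction of +16.2 kcal/mol leads from this step's barrier of 11.3 kcal/mol in electronic energy to 27.5 kcal/mol in free energy. Taken alone the entropy term amounts to +15.0 kcal/mol; joining two freely moving molecules into one unit at the saddle point trades translation and rotation for vibration. Four in five of 630 counted steps of the class show a correction from +14.2 kcal/mol to +15.9 kcal/mol, median +15.1 kcal/mol; this step's correction lies over that range. Adding 15.1 kcal/mol to the electronic barrier of each of these steps gave the one in free energy to within 0.9 kcal/mol in at least four cases in five: the margin to keep. Tried on this step: 11.3 kcal/mol and 15.1 kcal/mol add up to 26.4 kcal/mol; the calculation gives 27.5 kcal/mol: 1.1 kcal/mol off, outside the margin. This step's electronic barrier is better taken from ωB97M-V/def2-TZVP, which on the same geometries gives 20.3 kcal/mol.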